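Begin with what the drawing alone can settle. `C/[CH:3]=[CH:5]/[CH:4]=[CH2:9].O=C1C=CC(=O)[CH:2]=[C:7]1Br>>C[C@H:3]1[CH:5]=[CH:4][CH2:9][C@H:2]2C(=O)C=CC(=O)[C@@:7]12Br` is the methyl member: the diene `[CH2:9]=[CH:4]/[CH:5]=[CH:3]/C` meets `O=C1C=CC(=O)[C:7](Br)=[CH:2]1`, with C9 bonding to C2 and C3 bonding to C7. The bromine stands on C7, and each of C2 and C7 has a carbonyl carbon next to it. The methyl group stands on C3. The other member carries a methoxy group on that same atom, in the diene `[CH2:9]=[CH:4]/[CH:5]=[CH:3]/OC`, and its partner is unchanged. Two bonds form, C9-C2 and C3-C7, so the change sits directly on an atom that gains a bond.

What should such a change do? The forecaster reasoned that the reaction would hang on how well the diene gives electrons to the double bond between the two carbonyl groups. The forecaster expected the oxygen lone pair to raise the diene's occupied frontier orbital directly, while a methyl group would give only weak donation. It reasoned that the smaller orbital gap should bring the barrier down. The forecaster expected the methoxy member to have the lower barrier, and it guessed a figure for the gap between the two.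

Unless something else is named, an energy here is an electronic energy at ωB97M-V/def2-TZVP on geometries from B3LYP-D3(BJ)/def2-SVP in the gas phase, and a barrier is counted from the separated molecules. The blind forecast that the methoxy member would have the lower barrier holds: the barrier in electronic energy above the separated molecules at ωB97M-V/def2-TZVP//B3LYP-D3(BJ)/def2-SVP in the gas phase for the methyl member, 10.7 kcal/mol, is higher than that for the methoxy member, 7.7 kcal/mol. On the size of the gap, the blind forecast of 3.5 kcal/mol for the gap by which the methoxy member would lie below the other, both barriers taken in electronic energy above the separated molecules at ωB97M-V/def2-TZVP//B3LYP-D3(BJ)/def2-SVP in the gas phase, came out 0.5 kcal/mol too large, which counts as a hit. As the calculation has it, the barrier in electronic energy above the separated molecules at ωB97M-V/def2-TZVP//B3LYP-D3(BJ)/def2-SVP in the gas phase of the methoxy member lies 3.0 kcal/mol below that of the methyl member.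

Next come the transition states, both endo, where the reacting atoms form a ring of six atoms. The group stands on C3. The next bond to ask about is C3-C7. How far has it come in each member? The bond orders are of Wiberg's kind, in the IAO basis, at B3LYP-D3(BJ)/def2-SVP. The two members are about the same in the C3-C7 distance, the share of its change in bond order that C9-C2 has made and the share of its change in bond order that C3-C7 has made, all at the transition state.

That leaves C9-C2, at the methylene end of the diene. How long is it beside C3-C7 in each member? Set side by side, C3-C7 at the transition state of the methyl member, 2.75 Å, is longer than C9-C2, 1.96 Å, and C9-C2 at the transition state of the methoxy member, 1.99 Å, is shorter than C3-C7, 2.76 Å. As for progress, at the transition state of the methyl member, C3-C7 is less advanced than C9-C2, and C9-C2 is further along than C3-C7 at the transition state of the methoxy member. And where on the path do these saddle points stand? The transition state is early in both members.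

Where does the step end, once both new bonds stand? At the end of the step, the reaction energy in electronic energy between the separate, relaxed molecules of the two sides at ωB97M-V/def2-TZVP//B3LYP-D3(BJ)/def2-SVP in the gas phase for the methoxy member, -40.1 kcal/mol, is higher than that for the methyl member, -42.5 kcal/mol.

One question remains: what does the method behind the geometries give for the same two barriers? The barrier in electronic energy above the separated molecules at B3LYP-D3(BJ)/def2-SVP in the gas phase for the methyl member, 2.5 kcal/mol, is higher than that for the methoxy member, -0.4 kcal/mol.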